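Let us start with what is drawn on the board. The diene `CS(=O)(=O)[C:1]([CH:3]=[CH2:6])=[CH2:8]` carries a methylsulfonyl group on its inner carbon C1. C1 is bonded directly to the reacting end C8, and C3 joins C1 to the other reacting end, C6. The aldehyde `COC(=O)C[CH:2]=[O:5]` has a methylene-ester chain on its carbonyl carbon C2, and O5 is the carbonyl oxygen.

There are two ways to join these partners. We write the endo para path as `CS(=O)(=O)[C:1]([CH:3]=[CH2:6])=[CH2:8].COC(=O)C[CH:2]=[O:5]>>COC(=O)C[C@@H:2]1[CH2:6][CH:3]=[C:1](S(C)(=O)=O)[CH2:8][O:5]1`, where C6-C2 and C8-O5 form. We write the exo meta path as `CS(=O)(=O)[C:1]([CH:3]=[CH2:6])=[CH2:8].COC(=O)C[CH:2]=[O:5]>>COC(=O)C[C@@H:2]1[CH2:8][C:1](S(C)(=O)=O)=[CH:3][CH2:6][O:5]1`, where C8-C2 and C6-O5 form. The exo para path makes the same two bonds as the endo para path, and the endo meta path makes the same two bonds as the exo meta path. Within each pair, only the names endo and exo tell the paths apart. On the para paths C2-O5, C1-C8 and C6-C3 drop to single bonds, and C3-C1 rises to a double bond. The reacting atoms form a ring of six atoms at the transition state on all four paths.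

Before any number goes up, we hear a blind forecast. The forecaster reasoned that the sulfonyl group would draw electrons out of C1-C8. The forecaster reasoned that C8 would be the most electrophilic end of the diene and that C6 would be the richer end. It reasoned that O5 would carry the nucleophilic character of the aldehyde and that C2 would carry the electrophilic character. Matching these would pair O5 with C8 and C2 with C6, the para connectivity. The meta connectivity should force the mismatched pairing. Both para paths should then lie below both meta paths. The forecaster judged that endo would lie slightly below exo within each pair. It thought that the ester chain would find attractive contacts in the endo arrangement.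

Now the four barriers. What follows is electronic energy at ωB97M-V/def2-TZVP on geometries from B3LYP-D3(BJ)/def2-SVP in the gas phase, with each barrier counted from the separated molecules, wherever nothing else is named. The blind forecast that the barriers would rise in the order the endo para path, the exo para path, the endo meta path and the exo meta path holds as far as the calculation tells them apart: in rising order of the barrier in electronic energy above the separated molecules at ωB97M-V/def2-TZVP//B3LYP-D3(BJ)/def2-SVP in the gas phase: the endo para path, 19.1 kcal/mol, and the exo para path, 19.7 kcal/mol, and the endo meta path, 19.9 kcal/mol, about the same; the exo meta path, 22.9 kcal/mol.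

Next we go to each saddle point in turn. The bond orders are of Wiberg's kind, in the IAO basis, at B3LYP-D3(BJ)/def2-SVP. Our first transition state has C6-C2 at 2.10 Å and C8-O5 at 1.92 Å at the transition state of the endo para path. On the bond orders, C6-C2 stands at 43% of its change in bond order, and C8-O5 stands at 44% of its change in bond order. C8-O5 and C6-C2 are about equally far along at the transition state of the endo para path.

We turn to the meta connectivity, and the drawing on the board changes its new bonds. The next saddle point has C8-C2 at 2.06 Å and C6-O5 at 2.03 Å at the transition state of the exo meta path. Here C8-C2 stands at 47% of its change in bond order, and C6-O5 stands at 38% of its change in bond order.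

Its endo partner makes the same pair of bonds, with C8-C2 at 2.08 Å and C6-O5 at 1.96 Å at the transition state of the endo meta path. In this structure C8-C2 stands at 45% of its change in bond order, and C6-O5 stands at 42% of its change in bond order.

The last saddle point brings us back to the para bonds, with C6-C2 at 2.08 Å and C8-O5 at 2.00 Å at the transition state of the exo para path. On this path C6-C2 stands at 46% of its change in bond order, and C8-O5 stands at 39% of its change in bond order. Seen whole, the transition state is central in all four paths.

Now we set the barriers side by side, pair by pair. Take the para pair: the barrier in electronic energy above the separated molecules at ωB97M-V/def2-TZVP//B3LYP-D3(BJ)/def2-SVP in the gas phase of the endo para path and that of the exo para path lie 0.6 kcal/mol apart, which counts as about the same. The endo para path and the exo para path lie too close to name a winner. Between the two endo paths, the barrier in electronic energy above the separated molecules at ωB97M-V/def2-TZVP//B3LYP-D3(BJ)/def2-SVP in the gas phase of the endo meta path and that of the endo para path lie 0.8 kcal/mol apart, which counts as about the same. For the remaining path, the barrier in electronic energy above the separated molecules at ωB97M-V/def2-TZVP//B3LYP-D3(BJ)/def2-SVP in the gas phase of the exo meta path lies 3.8 kcal/mol above that of the endo para path. Across the four paths we have a range of 3.8 kcal/mol between the lowest and the highest value of the barrier in electronic energy above the separated molecules at ωB97M-V/def2-TZVP//B3LYP-D3(BJ)/def2-SVP in the gas phase in the series.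

What about the products? In rising order of the reaction energy in electronic energy between the separate, relaxed molecules of the two sides at ωB97M-V/def2-TZVP//B3LYP-D3(BJ)/def2-SVP in the gas phase: the endo meta path, -33.0 kcal/mol, and the exo meta path, -33.0 kcal/mol, about the same; the endo para path, -31.9 kcal/mol, and the exo para path, -31.9 kcal/mol, about the same.

One more set of barriers goes on the board. We write down a barrier on the endo para path of 12.4 kcal/mol in electronic energy above the separated molecules at B3LYP-D3(BJ)/def2-SVP in the gas phase. Beside it stands a barrier on the exo meta path of 15.9 kcal/mol in electronic energy above the separated molecules at B3LYP-D3(BJ)/def2-SVP in the gas phase. Then comes a barrier on the endo meta path of 11.9 kcal/mol in electronic energy above the separated molecules at B3LYP-D3(BJ)/def2-SVP in the gas phase. The set closes with a barrier on the exo para path of 13.1 kcal/mol in electronic energy above the separated molecules at B3LYP-D3(BJ)/def2-SVP in the gas phase.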